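`CC(=O)[C:7](C)=[N+:3]=[N-:2].C[C:4]#[C:9]c1ccccn1`

The diazo compound `CC(=O)[C:7](C)=[N+:3]=[N-:2]` serves in all four members: C7 carries a methyl group and an acetyl group, N3 is bonded to C7, and N2 is bonded to N3. The alkyne partner always has a methyl group on C4, and C9 carries the group that changes. As drawn, the 2-pyridyl member is `CC(=O)[C:7](C)=[N+:3]=[N-:2].C[C:4]#[C:9]c1ccccn1>>CC(=O)[C@:7]1(C)[N:3]=[N:2][C:4](C)=[C:9]1c1ccccn1`. In every member two bonds form, C7-C9 and N2-C4, and the reacting atoms make a ring of five atoms at the transition state. C7-N3 drops to a single bond. In the product N3 and N2 are joined by a double bond, and so are C4 and C9.

The change therefore sits right on a reacting carbon, and the members fall into two pairs. In `C[C:4]#[C:9]c1ccccn1` and `C[C:4]#[C:9]c1cccnc1` a pyridine ring is bonded directly to C9. The ring nitrogen is next to the attachment carbon in the 2-pyridyl member, and there is one ring carbon between them in the 3-pyridyl member. In `C[C:4]#[C:9]CC(=O)OC` and `C[C:4]#[C:9]COC(C)=O` a methylene group stands between C9 and the rest of the group. In the (methoxycarbonyl)methyl member that methylene is bonded to the carbonyl carbon of a methyl ester, and in the acetoxymethyl member to the oxygen of an acetate.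

What does a change on C9 do to the climb, and do the two pairs stay apart? Here the level is ωB97M-V/def2-TZVP//B3LYP-D3(BJ)/def2-SVP in the gas phase, energies are told in electronic energy and a barrier is measured from the separated molecules, save where something else is named. In rising order of the barrier in electronic energy above the separated molecules at ωB97M-V/def2-TZVP//B3LYP-D3(BJ)/def2-SVP in the gas phase: the (methoxycarbonyl)methyl member, 15.7 kcal/mol, and the acetoxymethyl member, 15.9 kcal/mol, and the 2-pyridyl member, 16.3 kcal/mol, about the same; the 3-pyridyl member, 17.6 kcal/mol. The whole spread comes to a range of 1.9 kcal/mol between the lowest and the highest value of the barrier in electronic energy above the separated molecules at ωB97M-V/def2-TZVP//B3LYP-D3(BJ)/def2-SVP in the gas phase in the series.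

What else changes from member to member along with the climb? Take the length of N2-C4. In rising order of the length of N2-C4 at the transition state: the 3-pyridyl member, 2.11 Å, and the 2-pyridyl member, 2.13 Å, about the same; the (methoxycarbonyl)methyl member, 2.18 Å, and the acetoxymethyl member, 2.19 Å, about the same. The other new bond belongs beside it. In the pair with the pyridine ring, the optimised structures have C7-C9 at 2.32 Å at the transition state of the 2-pyridyl member and C7-C9 at 2.34 Å at the transition state of the 3-pyridyl member. The pair with the methylene group has C7-C9 at 2.30 Å at the transition state of the (methoxycarbonyl)methyl member and C7-C9 at 2.29 Å at the transition state of the acetoxymethyl member.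

Next, how far the bonds have changed: by bond order is meant the Wiberg bond order in the IAO basis, at B3LYP-D3(BJ)/def2-SVP. Where on the path does the saddle point stand? The transition state is early in all four members. In the pair with the pyridine ring, on average the two forming bonds stand at 28% of their change in bond order at the transition state of the 2-pyridyl member, and on average the two forming bonds stand at 28% of their change in bond order at the transition state of the 3-pyridyl member. In the pair with the methylene group, on average the two forming bonds stand at 28% of their change in bond order at the transition state of the (methoxycarbonyl)methyl member, and on average the two forming bonds stand at 27% of their change in bond order at the transition state of the acetoxymethyl member.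

How evenly do the two new bonds share the work? In rising order of the synchronicity at the transition state: the 3-pyridyl member, 0.91, and the 2-pyridyl member, 0.92, about the same; the (methoxycarbonyl)methyl member, 0.99, and the acetoxymethyl member, 0.99, about the same. Two members can be read bond by bond: at the transition state of the 2-pyridyl member, N2-C4 and C7-C9 are about equally far along, and C7-C9 and N2-C4 are about equally far along at the transition state of the acetoxymethyl member.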